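`FC(F)(F)c1ccc([N:5]=[N+:9]=[N-:2])cc1.C[C:7]#[CH:3]`

Ring first: the bonds change among five atoms, N5, N9, N2, C3 and C7. Here is the reaction as drawn, with those atoms labelled: `FC(F)(F)c1ccc([N:5]=[N+:9]=[N-:2])cc1.C[C:7]#[CH:3]>>C[c:7]1[n:5](-c2ccc(C(F)(F)F)cc2)[n:9][n:2][cH:3]1`. As drawn, from left to right, this step is a 1,3-dipolar cycloaddition of an azide to an alkyne.

Left side, two molecules. The azide `[N-:2]=[N+:9]=[N:5]c1ccc(C(F)(F)F)cc1` is a chain of three nitrogens, N5, N9 and N2, attached through N5 to a benzene ring, and that ring has a trifluoromethyl group para to the azide. As drawn, N9 has the formal plus charge and N2 the formal minus charge. The alkyne `[CH:3]#[C:7]C` is propyne, with a triple bond C7-C3. C7 is the internal carbon and bears the methyl group; C3 is the terminal carbon and bears the hydrogen. Right side, one molecule: `C[c:7]1[cH:3][n:2][n:9][n:5]1-c1ccc(C(F)(F)F)cc1`, a triazole, whose five-membered ring holds three nitrogens and two carbons, with no formal charges anywhere. Two bonds are new: N5-C7, joining the aryl-bearing nitrogen to the methyl-bearing carbon, and N2-C3, joining the end nitrogen of the chain to the terminal carbon. Worth noting for this pairing: the aryl group and the methyl group stand on neighbouring ring atoms. No link between two atoms disappears outright. C7-C3, triple on the left, is a ring bond on the right, and in a Kekulé drawing of the ring N5-N9 drops to a single bond.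

In this class two molecules become one; geometries, harmonic frequencies and energies are all computed at B3LYP-D3(BJ)/def2-SVP in the gas phase; both reaction energies are differences between the separate, relaxed molecules of the two sides, product side less reactant side; 298.15 K, every species an ideal gas at 1 atm. The electronic reaction energy of this step, -68.9 kcal/mol, becomes -51.8 kcal/mol in free energy: the correction amounts to +17.1 kcal/mol. The entropy term alone comes to +13.4 kcal/mol: the product is one molecule where two moved and turned freely, and that motion is now vibration; zero-point energy and thermal enthalpy make up the other +3.7 kcal/mol of the correction. Taking every class together, over 22,021 computed steps in which two molecules become one, none larger than 28 non-hydrogen atoms, the middle one of the corrections is +18.1 kcal/mol; four in five stay between +16.1 kcal/mol and +19.7 kcal/mol; so a step of no known class is estimated by its electronic reaction energy plus 18.1 kcal/mol, with 2.0 kcal/mol as the margin. That margin comes from the classes counted, most of them cycloadditions, and does not hold for every class: many steps that join two molecules add only about 15 kcal/mol. Within the class, over 427 counted steps, the correction has its median at +18.3 kcal/mol; +16.9 kcal/mol to +19.8 kcal/mol holds four of five; this step's own correction lies inside that range. With the class known, add 18.3 kcal/mol to a further step's electronic reaction energy to get the one in free energy, with a margin of 1.5 kcal/mol, as far as that range reaches from the median; a margin here is on the correction alone, not on the reaction energy's own accuracy. Worked on this step, the rule by the count of molecules gives -50.8 kcal/mol; computed: -51.8 kcal/mol; 1.0 kcal/mol apart, inside the count's margin of 2.0 kcal/mol. The class's rule, worked likewise: -68.9 kcal/mol plus 18.3 kcal/mol gives -50.6 kcal/mol, 1.2 kcal/mol from the computed -51.8 kcal/mol, inside the class's margin of 1.5 kcal/mol; the nearer estimate is the coarser one.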